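Look at the two molecules on the board before you think about any energy: the methoxy member, `CO[C:4]1=[CH:3][C@@H:2]2[C:10](=O)[O:7][C@H:5]1[C:6](OC)=[C:1]2C`, and the bromo member, `CO[C:4]1=[CH:3][C@H:2]2[C:10](=O)[O:7][C@@H:5]1[C:6](Br)=[C:1]2C`. Both are bridged bicyclic lactones. C5 carries O7, C2 carries C10, and the two bridge atoms O7 and C10 are bonded to each other. C4 carries a methoxy group and C1 a methyl group in both members. Now read the reaction as drawn for the methoxy member: `CO[C:4]1=[CH:3][C@@H:2]2[C:10](=O)[O:7][C@H:5]1[C:6](OC)=[C:1]2C>>CO[c:4]1[cH:3][cH:2][c:1](C)[c:6](OC)[cH:5]1.O=[C:10]=[O:7]`. Which bonds must go? C2-C10 breaks and C5-O7 breaks, carbon dioxide leaves, and the ring atoms C1 to C6 end up as a benzene ring.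

What have we changed between the two? Only the group on C6, methoxy in one member and bromo in the other. Is that group on a reacting atom? C6 is in neither breaking bond, but it stands right next to C5, the carbon that gives up O7.

So what would you expect from the structures alone? The forecaster assumed the driving force to be the same in both members. The forecaster pictured some positive character developing on C5 as its bond to oxygen broke. A methoxy group on C6 should let the double bond between C6 and C1 share that charge. A bromine atom should drain density from C6 and from C5. That should make the carbon-oxygen cleavage harder to start. The forecaster concluded that the methoxy member should have the lower barrier, and that the bromo member should lie above it by a figure named in advance.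

Barriers are counted from the reactant at its lowest located minimum; unless something else is named they are given in electronic energy, in the gas phase, at ωB97M-V/def2-TZVP//B3LYP-D3(BJ)/def2-SVP. The blind forecast that the methoxy member would have the lower barrier holds: the barrier in electronic energy above the reactant at its lowest located minimum at ωB97M-V/def2-TZVP//B3LYP-D3(BJ)/def2-SVP in the gas phase for the bromo member, 22.6 kcal/mol, is higher than that for the methoxy member, 21.1 kcal/mol. On the size of the gap, the blind forecast of 1.5 kcal/mol for the gap by which the methoxy member would lie below the other, both barriers taken in electronic energy above the reactant at its lowest located minimum at ωB97M-V/def2-TZVP//B3LYP-D3(BJ)/def2-SVP in the gas phase, came out exactly right, which counts as a hit.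

And the swap from methoxy to bromo on C6, read from one member to the other? The barrier in electronic energy above the reactant at its lowest located minimum at ωB97M-V/def2-TZVP//B3LYP-D3(BJ)/def2-SVP in the gas phase of the bromo member lies 1.5 kcal/mol above that of the methoxy member.

Now look inside each transition state. Bond orders are Wiberg bond orders in the IAO basis, at B3LYP-D3(BJ)/def2-SVP. Take C5-O7, beside the changed group, and then C2-C10. Which of the two has moved further in each member? C5-O7 is further along than C2-C10 at the transition state of the methoxy member, and at the transition state of the bromo member, C2-C10 is less advanced than C5-O7. How far have the bonds come when you set the members side by side? The two members are about the same in the mean share of their change in bond order that the two breaking bonds have made, the share of its change in bond order that C2-C10 has made and the share of its change in bond order that C5-O7 has made, all at the transition state. How evenly do the two bonds change? The methoxy member has a synchronicity of 0.64 at the transition state of the methoxy member, and the bromo member has a synchronicity of 0.69 at the transition state of the bromo member. Where on the path does the saddle point sit? The transition state is early in both members.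

Where does the step end? You arrive at `COc1ccc(C)c(OC)c1` or at `COc1ccc(C)c(Br)c1`, each beside carbon dioxide. The reaction energy in electronic energy between the separate, relaxed molecules of the two sides at ωB97M-V/def2-TZVP//B3LYP-D3(BJ)/def2-SVP in the gas phase for the methoxy member, -44.8 kcal/mol, is lower than that for the bromo member, -40.8 kcal/mol. At this level the driving force is greater for the methoxy member, not the same in both as the forecaster had assumed.

Now the second pair of barriers: the barrier in electronic energy above the reactant at its lowest located minimum at B3LYP-D3(BJ)/def2-SVP in the gas phase for the bromo member, 17.8 kcal/mol, is higher than that for the methoxy member, 16.2 kcal/mol.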